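How much of the new carbon-oxygen bond is in place when this ring closure reaches its transition state? The step as drawn is `CC1(C(F)F)CC[C:5](=[O+:1][O-:9])CC1>>CC1(C(F)F)CC[C:5]2(CC1)[O:1][O:9]2`. As drawn, from left to right, this step is a closure of a carbonyl oxide to a dioxirane.

The reactant is built on a six-membered carbon ring. One ring carbon, C5, lies between two methylene groups and carries O1 through a double bond; O1 is formally positive and carries the formally negative terminal oxygen, O9. A methyl group and a difluoromethyl group share the ring carbon opposite C5, and neither stands on or next to a reacting atom. The product is drawn with a second ring, a three-membered one made of a carbon and two oxygens. Reading the two structures against each other, C5-O9 forms, and C5-O1, drawn double in the reactant, drops to a single bond. The oxygen-oxygen bond is drawn on both sides. Several matters stay open from the drawings alone. How long is the new bond at the saddle point? How far has it progressed? What happens to the charges on the two atoms it joins? How high is the climb, and where does the step end?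

The optimised saddle point shows C5-O9 measuring 2.02 Å at the transition state, against C5-O9 measuring 1.40 Å at the product end of the path. To follow the bonds through their orders, note that bond orders are Wiberg bond orders in the IAO basis and charges are IAO charges, at B3LYP-D3(BJ)/def2-SVP. The saddle point carries a bond order of 0.34 for C5-O9 at the transition state, beside a bond order of 1.35 for C5-O1. On the scale of the whole path, C5-O9 stands at 6% of its change in bond order. This is an early transition state. Along the path the bonds change in one stage.

Now the two atoms of the new bond. The calculation assigns C5 with a charge of 0.30 e at the reactant end of the path, along with O9 with a charge of -0.46 e. At the saddle point the same atoms appear as C5 with a charge of 0.43 e at the transition state, along with O9 with a charge of -0.45 e.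

That leaves the energy of the step. In what comes next, unless the sentence names something else, read every energy as electronic energy at B3LYP-D3(BJ)/def2-TZVP on geometries from B3LYP-D3(BJ)/def2-SVP in the gas phase and every barrier as measured from the reactant at its lowest located minimum. The climb to the saddle point comes out as a 20.6 kcal/mol barrier at B3LYP-D3(BJ)/def2-TZVP//B3LYP-D3(BJ)/def2-SVP in the gas phase, in electronic energy, above the reactant at its lowest located minimum. For the closed ring the calculation gives a -18.6 kcal/mol reaction energy at B3LYP-D3(BJ)/def2-TZVP//B3LYP-D3(BJ)/def2-SVP in the gas phase, in electronic energy, between the reactant and the product, each at its lowest located minimum.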